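The groups on the reacting atoms can be read straight off the drawing in `COC(=O)[N:2]=[N+:6]=[N-:8].C[C:3](C)=[CH2:9]>>COC(=O)[N:2]1[N:6]=[N:8][C:3](C)(C)[CH2:9]1`. N2 carries the methyl ester group, with the carbonyl carbon joined directly to it. N6 stands in the middle of the nitrogen chain with a formal plus charge, and N8 sits at the far end with a formal minus charge and no substituent. On the alkene, C3 carries two methyl groups and C9 is a plain methylene end. Partner A is `COC(=O)[N:2]=[N+:6]=[N-:8]`, which bears N2, N6 and N8, and partner B is `[CH2:9]=[C:3](C)C`, which bears C3 and C9. As drawn, from left to right, this step is a 1,3-dipolar cycloaddition of an azide to an alkene.

Two new bonds have to form, N2-C9 and N8-C3. C9-C3 drops to a single bond. N2-N6 drops to a single bond as well. The product as drawn holds a five-membered ring. Charges are IAO charges and bond orders are Wiberg bond orders in the IAO basis, at B3LYP-D3(BJ)/def2-SVP.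

The forecaster reasoned that the ester group would draw electron density out of the azide and lower its empty orbital. It argued that the filled orbital of the alkene should feed into that empty orbital. The forecaster thought the filled orbital would have its larger lobe at C9, and it mistakenly thought the empty orbital would lean toward N2, though in an azide that orbital leans toward the terminal nitrogen, here N8. From this the strongest partial bonding was expected between N2 and C9, with that bond the further along of the two. The contact from N8 to C3 was expected to stay longer and less developed, with two methyl groups already on C3. The forecaster reasoned that this pairing of partners should trim the barrier, while the quaternary carbon should add some of it back.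

Now the saddle point, which carries a single imaginary frequency of 329i cm-1. The optimised structure has 2.18 Å for N2-C9 and 2.16 Å for N8-C3 at the transition state. As to the bond at the ester nitrogen, the forecast of 2.15 Å for N2-C9 is 0.03 Å shorter than the calculated value and counts as a hit. The forecast of 2.35 Å for N8-C3 is 0.19 Å longer than the calculated value. The bond orders at this point come to N2-C9 with a bond order of 0.30 and N8-C3 with a bond order of 0.33. In terms of progress, N2-C9 stands at 31% of its change in bond order, and N8-C3 stands at 35% of its change in bond order. The blind forecast that N2-C9 would be further along than N8-C3 at the transition state stays open: the calculation does not settle it. The pair of new bonds shows a synchronicity of 0.95 at the transition state. The two forming bonds have made 33% of their change in bond order on average at the transition state; the transition state is early, and along the path the bonds change in one stage.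

How high is the barrier? Unless something else is named, an energy here is an electronic energy at ωB97M-V/def2-TZVP on geometries from B3LYP-D3(BJ)/def2-SVP in the gas phase and a barrier is counted from the complex of the two partners. The calculation arrives at a barrier of 26.4 kcal/mol above the complex of the two partners, in electronic energy at ωB97M-V/def2-TZVP//B3LYP-D3(BJ)/def2-SVP in the gas phase. The blind forecast of 20.0 kcal/mol for the barrier in electronic energy above the complex of the two partners at ωB97M-V/def2-TZVP//B3LYP-D3(BJ)/def2-SVP in the gas phase lies 6.4 kcal/mol under the calculated value.

What does it cost to bend each partner into shape? Here the electronic distortion energy of partner B at B3LYP-D3(BJ)/def2-SVP in the gas phase, 7.3 kcal/mol, is smaller than that of partner A, 23.5 kcal/mol. Set against that stands an electronic interaction energy of -16.0 kcal/mol between the two distorted partners at the transition state at B3LYP-D3(BJ)/def2-SVP in the gas phase. The step closes with a -26.8 kcal/mol reaction energy between the minima at the two ends of the path, in electronic energy at ωB97M-V/def2-TZVP//B3LYP-D3(BJ)/def2-SVP in the gas phase.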